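`O=c1o[cH:4][c:6](C(F)(F)F)[cH:8][cH:1]1.C[C:2]#[C:5]C(F)(F)F>>C[C:2]1=[C:5](C(F)(F)F)[C@@H:1]2C(=O)O[C@H:4]1[C:6](C(F)(F)F)=[CH:8]2`

`O=c1o[cH:4][c:6](C(F)(F)F)[cH:8][cH:1]1.CO[C:5]#[C:2]C>>CO[C:5]1=[C:2](C)[C@@H:4]2OC(=O)[C@H:1]1[CH:8]=[C:6]2C(F)(F)F`

As drawn, from left to right, either reaction is a Diels-Alder reaction of a 2-pyrone with an alkyne.

Common to the trifluoromethyl member and the methoxy member is the diene, a six-membered unsaturated lactone ring: its ring oxygen is bonded to the carbonyl carbon and to C4, and the ring runs on from C4 through C6 and C8 to C1, the carbon bonded to the carbonyl carbon. A trifluoromethyl group stands on C6 of this pyrone in both reactions, and C4, C8 and C1 each carry a hydrogen. The partner in each case is an alkyne with a methyl group on C2. Two bonds form: C1-C5 and C4-C2. No bond is drawn as breaking. C8-C6 rises to a double bond, C1-C8 and C6-C4 each drop to a single bond, and C5-C2 drops from a triple to a double bond. The one group that differs stands on C5, an atom of the new bond C1-C5: in the trifluoromethyl member this alkyne carbon carries a trifluoromethyl group, and in the methoxy member it carries a methoxy group, attached through its oxygen. Each product is a bridged bicyclic lactone: the bridgeheads C1 and C4 are linked by C5-C2, by C8-C6, and by the lactone unit of carbonyl carbon and ring oxygen. The varied group remains on C5.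

At 1.0 kcal/mol or less a gap counts as too close to call; the zero of both barriers is the separated molecules; every barrier below is an electronic energy in the gas phase; both levels use one set of geometries, optimised at B3LYP-D3(BJ)/def2-SVP.

At B3LYP-D3(BJ)/def2-SVP the calculation gives 16.7 kcal/mol for the trifluoromethyl member and 15.2 kcal/mol for the methoxy member: the two lie 1.5 kcal/mol apart, and the methoxy member has the lower barrier.

At ωB97M-V/def2-TZVP, the trifluoromethyl member has a barrier of 21.9 kcal/mol and the methoxy member one of 22.0 kcal/mol: the two lie 0.1 kcal/mol apart, too close to call.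

The change from B3LYP-D3(BJ)/def2-SVP to ωB97M-V/def2-TZVP moves the trifluoromethyl member's barrier by +5.2 kcal/mol and the methoxy member's by +6.8 kcal/mol; with its sign, as the methoxy member's barrier less the trifluoromethyl member's, the gap reads -1.5 kcal/mol and then +0.1 kcal/mol: a move of 1.6 kcal/mol.

Over 533 counted pairs, made of 315 reactions of this class, a barrier's move has a median size of 4.6 kcal/mol, a gap's move one of 0.6 kcal/mol, and eight of ten gaps move by no more than 1.4 kcal/mol; 344 of the pairs have a gap that is called at B3LYP-D3(BJ)/def2-SVP: at ωB97M-V/def2-TZVP the order is kept in 251 of these, turned round in 14 and too close to call in 79; this pair is one of those counted.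

Should a further pair of this class come up, the gap at B3LYP-D3(BJ)/def2-SVP stands for the gap at ωB97M-V/def2-TZVP, give or take 1.4 kcal/mol in eight cases of ten; a single barrier is another matter: its median move, 4.6 kcal/mol, is at least twice the gap's, 0.6 kcal/mol; what is counted is what the change of level does to a pair's gap, not the error of either level.

This pair's own move of the gap, 1.6 kcal/mol, lies beyond the 1.4 kcal/mol that covers eight cases of ten; and the order that is called at B3LYP-D3(BJ)/def2-SVP cannot be called at ωB97M-V/def2-TZVP.

How often such an estimate holds was counted on some computed cases of the class; for further cases it may hold less often.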